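`[CH:9]#[N+:4][O-:5].C=CCN1C(=O)[CH:8]=[CH:2]C1=O`

Each of the two doubly bonded carbons, C8 and C2, carries one hydrogen and one carbonyl group, and the two carbonyl groups are tied together through a single nitrogen atom. That nitrogen bears an allyl group, whose own carbon-carbon double bond is separated from the nitrogen by one methylene group. The molecule `C=CCN1C(=O)[CH:8]=[CH:2]C1=O` is a maleimide, with a ring of five atoms: the nitrogen, the two carbonyl carbons and the two doubly bonded carbons. The other reactant, `[CH:9]#[N+:4][O-:5]`, is a chain of three heavy atoms, C9, N4 and O5, and its only substituent is the hydrogen on C9. C9 is triply bonded to N4, N4 carries a formal positive charge, and O5, singly bonded to N4, carries a formal negative charge.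

In the reaction, the two ends of the chain add across the double bond of the ring. The new bond C9-C8 forms at one end, and the new bond O5-C2 forms at the other. C8-C2 drops to a single bond, and C9-N4 drops to a double bond. The product, `C=CCN1C(=O)[C@H:2]2[O:5][N:4]=[CH:9][C@H:8]2C1=O`, has two fused rings of five atoms each. The new ring runs C8, C9, N4, O5, C2 and back to C8, and the old ring shares the edge between C8 and C2. C9 keeps its hydrogen, and the formal charges on N4 and O5 are gone. C8 now carries its hydrogen, one carbonyl group and C9; C2 carries its hydrogen, the other carbonyl group and O5. Both carbonyl groups stay in the old ring, and the allyl group stays on its nitrogen with its double bond intact.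

This reaction's class has a card, which rests on 54 reactions of our own computing; each is, as drawn, a 1,3-dipolar cycloaddition of a nitrile oxide to an alkene, and has a path that joins its two ends; all of them pair a nitrile oxide with a doubly activated cyclic alkene. A barrier counts from the separated molecules; all energies are electronic, at ωB97M-V/def2-TZVP//B3LYP-D3(BJ)/def2-SVP in the gas phase. From 5.1 kcal/mol to 12.6 kcal/mol run the middle eight tenths of the card's barriers; the median of all is 7.4 kcal/mol. The card's test on itself: each member is left out in turn and given the median of the others; the mean absolute error is 2.3 kcal/mol, and 56% of the estimates lie within two kcal/mol. Made without this reaction, the estimate is 7.3 kcal/mol. The barrier from the calculation itself is 10.8 kcal/mol. Against the card's middle eight tenths this barrier lies inside the span. The estimate missed by 3.5 kcal/mol, too low; that is larger than the card's mean error of 2.3 kcal/mol. At the saddle point, C9-C8: between 2.11 Å and 2.24 Å in eight of ten of the card's reactions, 2.17 Å by the card's estimate, 2.16 Å in the calculation; O5-C2: between 2.20 Å and 2.38 Å in eight of ten of the card's reactions, 2.29 Å by the card's estimate, 2.35 Å in the calculation. The saddle point is early, judged by how far the bond changes have come.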